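A: Here is the step: `c12[n:6]cnc(-c3ccco3)c2n(C)cc1C(=O)c1ccc(OC)cc1.[Br:7][CH2:2]C=C>>c1n(C)c2c(-c3occc3)nc[n+:6](c2c1C(c1ccc(OC)cc1)=O)[CH2:2]C=C.[Br-:7]`. The forecaster thought that two neutral partners would give a cation and a bromide anion. It reasoned that this separation of charge should cost energy.

B: What did it count in favour of the step?

A: It reasoned that the allylic double bond should help by overlapping with the carbon under substitution. It expected bromide to be a good leaving group.

B: And against that?

A: The forecaster judged N6 a fairly weak nucleophile, since the second ring nitrogen should withdraw electron density. It expected the aryl ketone to withdraw further, and it expected the fused pyrrole ring to give some donation back. The forecaster concluded that these effects should fix the height of the barrier.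

B: What about the two bonds at the saddle point?

A: The forecaster expected C2-Br7 to be clearly stretched beyond its normal length, and it expected N6-C2 to remain longer than its final length.

B: What can be read off the drawing itself?

A: The step is an SN2 attack on an alkyl halide by the ring nitrogen of a pyridine-type ring. In the substrate N6 is one of two nitrogens in the six-membered ring, and in the allyl bromide C2 is the methylene carbon that carries Br7. N6-C2 forms and C2-Br7 breaks. In the product N6 carries the allyl group and a formal positive charge, and Br7 is a bromide ion.

B: Where do the numbers come from?

A: Both geometries and energies were obtained with OrbMol v2 (a neural network potential). Numbers mean gas-phase electronic energy, measured from the complex of both partners, unless said otherwise.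

B: How high is the step?

A: The step carries a barrier that comes to 33.9 kcal/mol. The blind guess of 24.0 kcal/mol for the barrier was 9.9 kcal/mol too low. A single starting conformer underlies the barrier.

B: What does the saddle point look like?

A: Its geometry has N6-C2-Br7 at 165° at the transition state. Charges and Wiberg bond orders come from GFN2-xTB. The two changing bonds show a bond order of 0.42 for N6-C2 at the saddle point and a bond order of 0.36 for C2-Br7.

B: And the charge on the two partners?

A: The substrate has given up charge at the transition state, and the allyl bromide has taken up charge at the saddle point.

B: Give me the breaking bond.

A: The optimised structures have C2-Br7 of length 1.97 Å at the path's reactant end and C2-Br7 measuring 2.65 Å at the saddle. On this distance, the guess of 2.50 Å for C2-Br7 ended up 0.15 Å too short.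

B: And the forming bond?

A: The computation shows N6-C2 of length 1.48 Å in the path's last minimum and N6-C2 measuring 1.92 Å at the transition state. The guess of 2.05 Å for N6-C2 came out 0.13 Å too long. The potential stands in for ωB97M-V in def2-TZVPD.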